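The bonds to be made and broken are read from the reaction as drawn, `CC(C)(C)[c:11]1[n:4][n:8][cH:3][n:5][n:2]1.CO[C:6]#[CH:1]>>CO[C:6]1=[CH:1][C@:11]2(C(C)(C)C)[N:4]=[N:8][C@H:3]1[N:5]=[N:2]2`. As drawn, from left to right, this step is a Diels-Alder reaction of an azine with an alkyne. On the product side, C11-C1 and C3-C6 are new bonds. On the reactant side stand two molecules. The azine `CC(C)(C)[c:11]1[n:4][n:8][cH:3][n:5][n:2]1` is a six-membered ring of two carbon and four nitrogen atoms, and C11 and C3 are its two carbons. C11 carries a tert-butyl group and C3 a hydrogen atom. The alkyne `[CH:1]#[C:6]OC` is methoxyacetylene: its triple bond is C1-C6, with a methoxy group on C6 and a hydrogen atom on C1. C11-C1 joins the ring carbon with the tert-butyl group to the alkyne carbon with the hydrogen atom, and C3-C6 joins the ring carbon with the hydrogen atom to the alkyne carbon with the methoxy group. On the product side stands one molecule, `CO[C:6]1=[CH:1][C@:11]2(C(C)(C)C)[N:4]=[N:8][C@H:3]1[N:5]=[N:2]2`, a bridged bicycle with C11 and C3 as its bridgeheads and three bridges of two atoms each: C1-C6, N4-N8 and N2-N5. No bond between two atoms is lost outright. C1-C6, a triple bond on the reactant side, is a double bond on the product side. C11-N2, C11-N4, N5-C3 and N8-C3 drop to single bonds, and N2-N5 and N4-N8 rise to double bonds. Both reaction energies are differences between the separate, relaxed molecules of the two sides, product side less reactant side; in this class two molecules become one; energies, geometries and harmonic frequencies alike come from B3LYP-D3(BJ)/def2-SVP, gas phase; 298.15 K, every species an ideal gas at 1 atm; the entropy term means minus the temperature times the entropy of the product side less that of the reactant side, so lost entropy shows as a plus. A correction of +18.0 kcal/mol leads from this step's reaction energy of -48.7 kcal/mol in electronic energy to -30.7 kcal/mol in free energy. The entropy term, taken alone, is +15.8 kcal/mol: joining two molecules into one turns translation and rotation into vibration; the remaining +2.2 kcal/mol of the correction comes from zero-point energy and thermal enthalpy. Over 30,148 computed steps of every class in which two molecules become one (up to 28 non-hydrogen atoms), the median of the corrections is +18.1 kcal/mol and four in five fall between +16.0 kcal/mol and +19.8 kcal/mol; so the rule by the count of molecules reads, for a step of no known class: its electronic reaction energy plus 18.1 kcal/mol, with 2.1 kcal/mol as the margin. That margin comes from the classes counted, most of them cycloadditions, and does not hold for every class: many steps that join two molecules add only about 15 kcal/mol. Counting this class alone, 182 steps give a median correction of +17.7 kcal/mol, four in five between +15.7 kcal/mol and +19.3 kcal/mol; this step's own correction lies inside that range. The class's own rule puts the reaction energy in free energy of a further step of the class at its electronic reaction energy plus 17.7 kcal/mol, margin 2.0 kcal/mol (how far that range reaches from its median: at least four in five of the counted steps stay within that margin); it is the correction's spread that the margin measures: how accurate the reaction energy is at this level is another matter. For this step the estimate by the count of molecules is -30.6 kcal/mol, the computed value -30.7 kcal/mol: 0.1 kcal/mol away, inside the count's margin of 2.1 kcal/mol. With the class known, -48.7 kcal/mol plus 17.7 kcal/mol comes to -31.0 kcal/mol, which leaves 0.3 kcal/mol to the computed -30.7 kcal/mol, inside the class's margin of 2.0 kcal/mol; on this step the rule by the count of molecules is the closer of the two.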